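`CO[CH:8](OC)[C:3](=O)[N:5]=[N+:2]=[N-:9]>>CO[CH:8](OC)[N:5]=[C:3]=O.[N:2]#[N:9]`

`O=[C:3]([N:5]=[N+:2]=[N-:9])[C:8](F)(F)F>>[N:9]#[N:2].O=[C:3]=[N:5][C:8](F)(F)F`

The two reactions shown share their class: either one, taken from left to right as drawn, is a Curtius rearrangement.

The single change between the two structures is the group on C3: a dimethoxymethyl group in the dimethoxymethyl member, a trifluoromethyl group in the trifluoromethyl member. The group is attached through C8, which bears a hydrogen and two methoxy groups in the dimethoxymethyl member and three fluorine atoms in the trifluoromethyl member. The left-hand side of each reaction is one molecule, in which the carbonyl carbon C3 is bonded to C8 and to N5, and the nitrogen chain N5, N2, N9 carries a positive formal charge on N2 and a negative one on N9. The right-hand side is two molecules: dinitrogen, made of N2 and N9, and a molecule in which N5 links C8 to C3. In both members the right-hand side has the new bond C8-N5, and the bonds C8-C3 and N5-N2 are gone. C3-N5 rises to a double bond, and N2-N9 rises to a triple bond. C8 is thus itself an atom whose bonds change, and the methoxy groups or fluorine atoms stand next to it. The group is bonded to C3 on the left-hand side and to N5 on the right-hand side.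

Neither the level nor the medium changes: each number is a reaction energy at B3LYP-D3(BJ)/def2-SVP in the gas phase; which member has the lower, that is the more negative, reaction energy is said only for differences above 1.0 kcal/mol; either member's reaction energy is a difference between the separate, relaxed molecules of the two sides: right-hand side less left-hand side; reactants and products keep the structures optimised at B3LYP-D3(BJ)/def2-SVP, where their harmonic frequencies are computed as well; the zero-point-corrected energy of a molecule is its electronic energy together with what its harmonic vibrations hold at absolute zero. The reaction energies in electronic energy are -51.6 kcal/mol (the dimethoxymethyl member) and -55.3 kcal/mol (the trifluoromethyl member): a difference of 3.7 kcal/mol, and the trifluoromethyl member lies lower. Taken in the zero-point-corrected energy, the reaction energy is -54.0 kcal/mol in the dimethoxymethyl member's case and -57.8 kcal/mol in the trifluoromethyl member's: a difference of 3.8 kcal/mol, and the trifluoromethyl member lies lower. The difference, the trifluoromethyl member's reaction energy less the dimethoxymethyl member's, is itself a reaction energy: that of a formal exchange, the trifluoromethyl member's reaction run forwards and the dimethoxymethyl member's run backwards. On going from electronic energy to the zero-point-corrected energy the reaction energy of the dimethoxymethyl member shifts by -2.4 kcal/mol, the one of the trifluoromethyl member by -2.5 kcal/mol; the difference was -3.7 kcal/mol and becomes -3.8 kcal/mol: a change of 0.1 kcal/mol. From 203 reactions of this class 297 pairs were formed and counted: a pair's difference changes by a median of 0.1 kcal/mol, against 2.6 kcal/mol for a reaction energy alone, both as sizes; in eight pairs out of ten the change is 0.2 kcal/mol or less; of 148 pairs with a lower member in electronic energy, that member is still the lower in the zero-point-corrected energy in 138, the other one in none, and the call is too close in 10; that count includes this pair. For one more pair from the class, estimate the difference in the zero-point-corrected energy by the one in electronic energy; eight times out of ten the two lie within 0.2 kcal/mol; the lower member stays the lower in 138 of 148 pairs that can be ranked; for a single reaction energy the median shift is 2.6 kcal/mol, two times the difference's 0.1 kcal/mol or more; agreement between the two settings is counted; the accuracy of the harmonic treatment is a separate matter. For this pair the rule is off by 0.1 kcal/mol, a miss within the 0.2 kcal/mol that covers eight pairs in ten; and the trifluoromethyl member keeps the lower reaction energy from electronic energy to the zero-point-corrected energy.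

How often such an estimate holds was counted on some computed cases of the class; for further cases it may hold less often.

With the geometries unchanged, a better level, ωB97M-V/def2-TZVP, gives electronic reaction energies of -62.0 kcal/mol for the dimethoxymethyl member and -64.9 kcal/mol for the trifluoromethyl member.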